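What changes between the two sides of this step, and what is attached to the atoms where the change happens?

Let us take the drawing as it stands: `[Cl:6][C:4][Cl:7].Fc1ccccc1[C:9]#[C:2]c1ccccc1>>Fc1ccccc1[C:9]1=[C:2](c2ccccc2)[C@:4]1([Cl:6])[Cl:7]`.

As drawn, from left to right, this step is an addition of a singlet carbene to an alkyne (a cyclopropene forms).

Start with the labelled atoms and with what is attached to each of them. Two molecules stand on the left. One is the carbene `[Cl:6][C:4][Cl:7]`: its carbon, C4, has two neighbours, the chlorine atoms Cl6 and Cl7. The other is the alkyne `Fc1ccccc1[C:9]#[C:2]c1ccccc1`, whose triple bond joins C9 and C2. C9 carries a six-membered aromatic ring with a fluorine atom on the ring carbon next to the one attached to C9. C2 carries a phenyl ring with no substituent. Neither C9 nor C2 bears a hydrogen atom, and the fluorine atom is what tells the two ends of the alkyne apart.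

One molecule stands on the right, the cyclopropene `Fc1ccccc1[C:9]1=[C:2](c2ccccc2)[C:4]1([Cl:6])[Cl:7]`. Two bonds are new: C4-C9 forms, and C4-C2 forms. C2, C4 and C9 make up a ring of three atoms, and the drawing has a double bond between C9 and C2 in that ring. The drawing breaks no bond, and each atom of the two molecules on the left is found in the one molecule on the right. C4 has four neighbours on this side: C9, C2, Cl6 and Cl7.

The two levels differ in how the energy is computed, not in the structures: the geometries are those of B3LYP-D3(BJ)/def2-SVP; all energies are electronic energies in the gas phase; reaction energies are differences between the separate, relaxed molecules of the two sides.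

At M06-2X/def2-TZVP this step's reaction energy is -73.5 kcal/mol; at ωB97M-V/def2-TZVP it is -71.8 kcal/mol: the reaction energy shifts by +1.7 kcal/mol.

Within the class, over 239 counted steps, shifts run from +1.9 kcal/mol to +3.4 kcal/mol in eight cases of ten, with a median of +2.7 kcal/mol; among those counted, this step lies under that span.

On a further step of the class, the reaction energy at ωB97M-V/def2-TZVP is estimated as the one at M06-2X/def2-TZVP plus 2.7 kcal/mol, give or take 0.8 kcal/mol, as far as that span reaches from the median; what the margin covers is the shift's spread among the counted steps, not the error of either level.

Worked on this step, -73.5 kcal/mol plus 2.7 kcal/mol makes -70.8 kcal/mol; the calculation at ωB97M-V/def2-TZVP has -71.8 kcal/mol; the two values lie 1.0 kcal/mol apart, outside the margin.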